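`Clc1ccc([C:8]#[N+:1][S-:3])cc1.CC(=O)[C:6]#[CH:9]`

The carbon C8 of `Clc1ccc([C:8]#[N+:1][S-:3])cc1` carries a para-chlorophenyl group and forms one end of a three-atom chain that runs through N1 to S3. N1 bears the formal positive charge and S3 the formal negative charge, and neither atom carries a substituent outside the chain. The second reactant, `CC(=O)[C:6]#[CH:9]`, is a methyl ketone with a carbon-carbon triple bond next to its carbonyl group. Of the two carbons of that triple bond, C6 carries the acetyl group, attached through the carbonyl carbon, and C9 carries a hydrogen atom. In the reaction, C8-C6 forms and S3-C9 forms: the substituted carbon C6 is joined to the carbon end of the chain, and the hydrogen-bearing C9 to its sulfur end. C8-N1, a triple bond in the first reactant, becomes a double bond of the new ring, and C6-C9, a triple bond in the second reactant, becomes the other double bond of that ring. The product, `CC(=O)[c:6]1[cH:9][s:3][n:1][c:8]1-c1ccc(Cl)cc1`, is an isothiazole, a five-membered ring of one sulfur, one nitrogen and three carbons, and it holds every atom of both reactants and no formal charge. Around the ring, S3 is bonded to N1 and C9, C9 to C6, C6 to C8, and C8 back to N1. The acetyl group remains on C6, which now stands between C8 and C9. The para-chlorophenyl group remains on C8, between N1 and C6, so the two groups occupy adjacent ring carbons. C9 keeps its hydrogen atom and stands next to S3. The chlorine atom remains para on the benzene ring.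

59 reactions that we have computed ourselves make up a card of this reaction's class: each, as drawn, a 1,3-dipolar cycloaddition of a nitrile sulfide to an alkyne, each with a path that joins its two ends; all of them are computed here along the path that bonds the substituted carbon of the alkyne to the carbon end of the dipole, and vary in the group on the nitrile sulfide's carbon and in the group on the triple bond. A barrier counts from the separated molecules; all energies are electronic, at ωB97M-V/def2-TZVP//B3LYP-D3(BJ)/def2-SVP in the gas phase. From 5.0 kcal/mol to 13.3 kcal/mol run the middle eight tenths of the card's barriers; the median of all is 6.8 kcal/mol. How far such an estimate carries, the members show: left out in turn and given the median of the others, they are missed by 3.2 kcal/mol on the mean; for 37% of them the estimate lies within two kcal/mol. Made without this reaction, the estimate is 7.2 kcal/mol. Computed for this reaction itself, the barrier is 4.4 kcal/mol. Among the card's barriers this one lies under the lower end of the span that holds eight of ten. The estimate missed by 2.8 kcal/mol, too high; that is about as large as the card's mean error of 3.2 kcal/mol. At the saddle point, for C8-C6 the card's middle eight tenths run from 2.31 Å to 2.45 Å, the card's estimate is 2.40 Å, the calculated length 2.46 Å; for S3-C9 the card's middle eight tenths run from 2.55 Å to 2.75 Å, the card's estimate is 2.65 Å, the calculated length 2.49 Å. Judged by how far the bond changes have come, the transition state is early.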